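The starting material is a five-membered ring that holds an oxygen next to an N-H nitrogen, a ring carbonyl, a carbon with an amino group and a carbon with a methyl group. The product is a three-membered ring of carbon, nitrogen and oxygen that carries the methyl group and an amino-substituted ketene arm. The whole change is `C[c:3]1o[nH:8][c:9](=[O:7])[c:1]1N>>C[C:3]1([C:1](N)=[C:9]=[O:7])O[NH:8]1`. N8-C3 forms and N8-C9 breaks.

The IAO charges on the labelled atoms, at B3LYP-D3(BJ)/def2-SVP, in e, each at the reactant end of the path, at the transition state and at the product end: C3 0.16, 0.35, 0.30; C1 -0.01, -0.11, -0.13; C9 0.38, 0.41, 0.42; N8 -0.17, -0.40, -0.25; O7 -0.49, -0.27, -0.26.

N8 is the ring nitrogen that keeps its hydrogen and its oxygen neighbour on both sides of the drawing, and of the three places it is at the transition state that N8 is most negative: by 0.23 e against the reactant end of the path, by 0.15 e against the product end. O7 is the carbonyl oxygen of the ring, which ends as the oxygen tip of the ketene; on the way to the transition state O7 has become more positive by 0.22 e: the largest such shift among the labelled atoms. Summed without regard to sign, the charge on the labelled atoms is larger at the transition state than at either end of the path.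

Bond by bond, the Wiberg order (IAO basis, at B3LYP-D3(BJ)/def2-SVP) at the reactant end of the path, the transition state, the product end: N8-C3 0.05, 0.48, 0.97; N8-C9 1.11, 0.17, 0.01; C3-C1 1.58, 1.11, 0.96; C9-C1 1.04, 1.47, 1.62; C9-O7 1.66, 2.04, 2.07.

N8-C9 is the amide-like link between the nitrogen and the carbonyl carbon, while N8-C3 joins that nitrogen to the carbon with the methyl group. In the computed structures, of the bonds that form or break, N8-C9, which breaks, has come furthest at the transition state, 85% of its change in bond order, and N8-C3, which forms, least, 47%.

Reactant end of the path, transition state, product end: in that order, the sum of the Wiberg orders of the changing bonds that end at one atom: N8 (N8-C3 and N8-C9): 1.16, 0.65, 0.98, the transition state's the lowest of the three. Lowest at the transition state, by 0.10 or more against both ends, in 95, neither lowest nor highest by that much in 5, highest in 0: that is how the sum of the orders of an atom's changing bonds stands in every 100 labelled atoms, in the steps computed for this set as this one was, that have two or more such bonds and are more negative at the transition state than at either end of the path; N8 is among the 95 with the lowest sum at the transition state.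

For this contraction of the ring around N8 the calculation finds an 86.6 kcal/mol barrier in electronic energy above the minimum at the reactant end of the path at ωB97M-V/def2-TZVP//B3LYP-D3(BJ)/def2-SVP in the gas phase.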